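Look at which groups sit on the reacting atoms in `ClC=[C:1]=[O:2].O=[C:6]=[CH:5]F>>O=[C:6]1[O:2]/[C:1](=C/Cl)[C@H:5]1F`. What do you find on the left? C1 carries O2, and next to C1 stands a carbon bearing a chlorine and a hydrogen. And on the right? C5 carries a fluorine and a hydrogen, while C6 carries its own oxygen. Now compare the product. What must change? Two bonds form, C5-C1 and C6-O2. C5-C6 drops to a single bond, and C1-O2 drops to a single bond. The product holds a four-membered ring of C6, O2, C1 and C5, with C1 still doubly bonded to the carbon bearing the chlorine, and C6 still carrying its oxygen outside the ring.

The step drawn here, read from left to right, is a [2+2] cycloaddition of two ketenes to a 4-alkylidene beta-lactone (the diketene type).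

The saddle point and the minima on both sides were optimised at B3LYP-D3(BJ)/def2-SVP. Every other level you meet here is a single point on those geometries. So what is open? How high is the barrier at each level? How far does the number differ from one level to another?

One convention comes first: barriers are counted from the separated molecules; unless something else is named they are given in electronic energy, in the gas phase, at B3LYP-D3(BJ)/def2-SVP. Start from the level of the geometry, where the calculation has a barrier in electronic energy above the separated molecules at B3LYP-D3(BJ)/def2-SVP in the gas phase that comes to 9.5 kcal/mol. Beside it stands a barrier in electronic energy above the separated molecules at PBE0-D3(BJ)/def2-SVP//B3LYP-D3(BJ)/def2-SVP in the gas phase that comes to 7.6 kcal/mol. Then you meet a barrier in electronic energy above the separated molecules at B3LYP-D3(BJ)/def2-TZVP//B3LYP-D3(BJ)/def2-SVP in the gas phase that comes to 11.1 kcal/mol. Next comes a barrier in electronic energy above the separated molecules at M06-2X/def2-TZVP//B3LYP-D3(BJ)/def2-SVP in the gas phase that comes to 12.2 kcal/mol. The last entry is a barrier in electronic energy above the separated molecules at ωB97M-V/def2-TZVP//B3LYP-D3(BJ)/def2-SVP in the gas phase that comes to 11.4 kcal/mol.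

Now the other end of the step: what lies between the two ketenes and the product? Again the level of the geometry opens, with a -43.3 kcal/mol reaction energy in electronic energy between the separate, relaxed molecules of the two sides at B3LYP-D3(BJ)/def2-SVP in the gas phase. Beside it stands a -51.1 kcal/mol reaction energy in electronic energy between the separate, relaxed molecules of the two sides at PBE0-D3(BJ)/def2-SVP//B3LYP-D3(BJ)/def2-SVP in the gas phase. Then you meet a -37.5 kcal/mol reaction energy in electronic energy between the separate, relaxed molecules of the two sides at B3LYP-D3(BJ)/def2-TZVP//B3LYP-D3(BJ)/def2-SVP in the gas phase. Next comes a -42.7 kcal/mol reaction energy in electronic energy between the separate, relaxed molecules of the two sides at M06-2X/def2-TZVP//B3LYP-D3(BJ)/def2-SVP in the gas phase. The last entry is a -43.8 kcal/mol reaction energy in electronic energy between the separate, relaxed molecules of the two sides at ωB97M-V/def2-TZVP//B3LYP-D3(BJ)/def2-SVP in the gas phase.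

Back to the barrier: how large is each shift, and which way does it go? Take the levels in the same order as before. Set against B3LYP-D3(BJ)/def2-SVP, PBE0-D3(BJ)/def2-SVP//B3LYP-D3(BJ)/def2-SVP lowers the barrier, counted from the separated molecules, by 1.9 kcal/mol, both in electronic energy in the gas phase. Next, set against B3LYP-D3(BJ)/def2-SVP, B3LYP-D3(BJ)/def2-TZVP//B3LYP-D3(BJ)/def2-SVP raises the barrier, counted from the separated molecules, by 1.6 kcal/mol, both in electronic energy in the gas phase. Then, set against B3LYP-D3(BJ)/def2-SVP, M06-2X/def2-TZVP//B3LYP-D3(BJ)/def2-SVP raises the barrier, counted from the separated molecules, by 2.7 kcal/mol, both in electronic energy in the gas phase. And finally, set against B3LYP-D3(BJ)/def2-SVP, ωB97M-V/def2-TZVP//B3LYP-D3(BJ)/def2-SVP raises the barrier, counted from the separated molecules, by 1.9 kcal/mol, both in electronic energy in the gas phase.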